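The reaction as drawn is `C1C[C:1](=[O+:6][O-:9])C1.Fc1ccc(C[NH2:2])cc1>>Fc1ccc(C[NH:2][C:1]2([O:6][OH:9])CCC2)cc1`. On the left stand a carbonyl oxide built on a four-membered carbon ring and a primary amine. The ring carbon C1 has two methylene groups as its neighbours in the ring and a double bond to O6; O6 bears the formal positive charge and is bonded to O9, which bears the formal negative charge. N2 of the amine carries two hydrogens, H2 among them, and a methylene group that links it to a benzene ring with a fluorine atom para to that link. Comparing the two sides of the arrow, C1-N2 forms, O9-H2 forms and N2-H2 breaks, while C1-O6 drops to a single bond. On the right, C1 carries both N2 and O6, O9 carries the former H2, and the two formal charges of the left side are gone. H2 thus passes from N2 to O9. As drawn, from left to right, this step is an addition of an N-H bond across a carbonyl oxide.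

Three matters are open: where the transition state lies, how high it stands and in what order the bonds change. Where on the path does the transition state lie? The transition state is reached at 19% of the stretch of the path in which the bonds change. Bond orders are Wiberg bond orders in the IAO basis. How far have the three forming and breaking bonds come there? The three forming and breaking bonds have made 11% of their change in bond order at the transition state, on average: by that measure (under 40% early, over 60% late) it is early; where it lies on the way, in per cent of the stretch, is another measure. Which has come further at that point, C1-N2 or O9-H2? C1-N2 is further along than O9-H2 at the transition state. And how do the two bonds at H2 compare? At the transition state, N2-H2 and O9-H2 are about equally far along.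

For the energies, unless the sentence names something else, read every energy as electronic energy at B3LYP-D3(BJ)/def2-SVP in the gas phase and every barrier as measured from the complex of the two partners. At the transition state the atoms to look at are C1, N2, H2 and O9. At 19% of the stretch of the path in which the bonds change, the electronic energy at B3LYP-D3(BJ)/def2-SVP in the gas phase is 1.6 kcal/mol above the complex of the two partners, with C1-N2 at 2.21 Å (bond order 0.24), O9-H2 at 1.94 Å (0.08), N2-H2 at 1.04 Å (0.83). How high is the climb? The calculation gives a barrier of 1.6 kcal/mol in electronic energy above the complex of the two partners at B3LYP-D3(BJ)/def2-SVP in the gas phase. Beside it stands a barrier of 2.2 kcal/mol in electronic energy above the complex of the two partners at ωB97M-V/def2-TZVP//B3LYP-D3(BJ)/def2-SVP in the gas phase.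

The path runs in one stage. Do the three bonds change together or one after the other? Along the path C1-N2 changes before O9-H2. For the two bonds at H2, along the path N2-H2 and O9-H2 change together. Where do the new bond at N2 and the new bond at H2 pass the midpoint of their change? C1-N2 reaches half of its change at 48% of the stretch of the path in which the bonds change, and O9-H2 reaches half of its change at 75% of that stretch.

The atoms to look at next are once more C1, N2, H2 and O9. At 50% of the stretch of the path in which the bonds change, the electronic energy at B3LYP-D3(BJ)/def2-SVP in the gas phase is 1.1 kcal/mol below the complex of the two partners, with C1-N2 at 1.88 Å (bond order 0.54), O9-H2 at 1.71 Å (0.16), N2-H2 at 1.07 Å (0.74). In the calculation, the point at 50% of that stretch is not the path's end: its energy stands 34.5 kcal/mol above the minimum at the product end of the path. The step comes with a -35.6 kcal/mol reaction energy in electronic energy between the minima at the two ends of the path at B3LYP-D3(BJ)/def2-SVP in the gas phase.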